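In the step as drawn, `CO[C:7](=[S:2])[O:4][c:3]1ccc(N(C)C(C)=O)cc1>>CO[C:7]([S:2][c:3]1ccc(N(C)C(C)=O)cc1)=[O:4]`, C3-S2 forms and C3-O4 breaks. C3 is a carbon of a six-membered ring, and the carbon opposite it carries a nitrogen with a methyl and an acetyl group; the drawing leaves that side of the ring untouched. The methoxy group stays on C7. Around C7 the drawn bonds trade places: O4-C7 rises to a double bond and C7-S2 drops to a single bond. As drawn, from left to right, this step is a 1,3 shift of an aryl group from oxygen to sulfur in O-aryl thiono compounds.

Where was the geometry found? The saddle point of this step and the minima on both sides were optimised at B3LYP-D3(BJ)/def2-SVP, and each other level named below is a single point on those geometries. Here the level is B3LYP-D3(BJ)/def2-SVP in the gas phase, energies are told in electronic energy and a barrier is measured from the reactant at its lowest located minimum, save where something else is named.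

How far does the barrier shift from level to level, and in which direction? Begin with the dispersion term. At B3LYP-D3(BJ)/def2-SVP, in electronic energy, the D3(BJ) dispersion term moves the barrier, counted from the reactant at its lowest located minimum, by 0.0 kcal/mol: the two values count as about the same.

Each remaining level is a separate single point, and each shift is set against the geometry's own level. What does M06-2X/6-31G(d) do? Set against B3LYP-D3(BJ)/def2-SVP, M06-2X/6-31G(d)//B3LYP-D3(BJ)/def2-SVP raises the barrier, counted from the reactant at its lowest located minimum, by 4.7 kcal/mol; both barriers are in electronic energy in the gas phase. And what does M06-2X/def2-TZVP do, with its different basis set? Set against B3LYP-D3(BJ)/def2-SVP, M06-2X/def2-TZVP//B3LYP-D3(BJ)/def2-SVP raises the barrier, counted from the reactant at its lowest located minimum, by 3.9 kcal/mol; both barriers are in electronic energy in the gas phase. Now PBE0-D3(BJ)/def2-SVP, with its own functional and dispersion term. Set against B3LYP-D3(BJ)/def2-SVP, PBE0-D3(BJ)/def2-SVP//B3LYP-D3(BJ)/def2-SVP moves the barrier, counted from the reactant at its lowest located minimum, by 0.9 kcal/mol: the two values count as about the same; both barriers are in electronic energy in the gas phase. Then comes ωB97X-D/def2-TZVP. Set against B3LYP-D3(BJ)/def2-SVP, ωB97X-D/def2-TZVP//B3LYP-D3(BJ)/def2-SVP raises the barrier, counted from the reactant at its lowest located minimum, by 1.9 kcal/mol; both barriers are in electronic energy in the gas phase.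

What are the barriers themselves? Told in the same order of levels, with the geometry's own level at the head, on the geometries optimised at B3LYP-D3(BJ)/def2-SVP, the saddle point's and those of the minima on both sides, the barrier in electronic energy above the reactant at its lowest located minimum in the gas phase comes to 43.6 kcal/mol at B3LYP-D3(BJ)/def2-SVP, 43.6 kcal/mol at B3LYP/def2-SVP, 48.3 kcal/mol at M06-2X/6-31G(d), 47.5 kcal/mol at M06-2X/def2-TZVP, 44.5 kcal/mol at PBE0-D3(BJ)/def2-SVP and 45.5 kcal/mol at ωB97X-D/def2-TZVP.

What of the two ends of the step? The two sides differ in which atom holds the double bond to C7 and which atom holds C3. The step comes with a reaction energy of -12.9 kcal/mol at B3LYP-D3(BJ)/def2-SVP in the gas phase, in electronic energy, between the reactant and the product, each at its lowest located minimum, and beside it stands a reaction energy of -13.0 kcal/mol at B3LYP/def2-SVP//B3LYP-D3(BJ)/def2-SVP in the gas phase, in electronic energy, between the reactant and the product, each at its lowest located minimum. The next pair of levels brings a reaction energy of -11.8 kcal/mol at M06-2X/6-31G(d)//B3LYP-D3(BJ)/def2-SVP in the gas phase, in electronic energy, between the reactant and the product, each at its lowest located minimum and a reaction energy of -13.5 kcal/mol at M06-2X/def2-TZVP//B3LYP-D3(BJ)/def2-SVP in the gas phase, in electronic energy, between the reactant and the product, each at its lowest located minimum. The remaining two levels give a reaction energy of -13.0 kcal/mol at PBE0-D3(BJ)/def2-SVP//B3LYP-D3(BJ)/def2-SVP in the gas phase, in electronic energy, between the reactant and the product, each at its lowest located minimum and a reaction energy of -15.3 kcal/mol at ωB97X-D/def2-TZVP//B3LYP-D3(BJ)/def2-SVP in the gas phase, in electronic energy, between the reactant and the product, each at its lowest located minimum.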